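`C[O:4][C:3][CH2:7]c1cccc(C(F)(F)F)c1`

A: Start at C3. It carries O4, the oxygen of a methoxy group, and its one other drawn bond goes to C7. C7 holds H7, another hydrogen and a benzene ring with a trifluoromethyl group in the meta position.

B: And what changes between the two ends?

A: The step as drawn is `C[O:4][C:3][CH2:7]c1cccc(C(F)(F)F)c1>>C[O:4]/[CH:3]=[CH:7]/c1cccc(C(F)(F)F)c1`. H7-C3 forms, H7-C7 breaks, and C7-C3 rises to a double bond.

A: As drawn, from left to right, this step is a 1,2-shift of hydrogen in a singlet carbene.

B: How high is its saddle point? And does "the barrier" stay one number when the kind of energy, the level or the medium changes?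

A: Take one convention for the start: the level is ωB97M-V/def2-TZVP//B3LYP-D3(BJ)/def2-SVP in the gas phase and the energies are given in electronic energy, unless something else is named; a barrier is counted from the reactant at its lowest located minimum. The calculation arrives at a barrier of 20.7 kcal/mol in electronic energy above the reactant at its lowest located minimum at ωB97M-V/def2-TZVP//B3LYP-D3(BJ)/def2-SVP in the gas phase.

B: Now add zero-point energy.

A: With it the step has a barrier of 18.9 kcal/mol in electronic energy with zero-point energy above the reactant at its lowest located minimum at ωB97M-V/def2-TZVP//B3LYP-D3(BJ)/def2-SVP in the gas phase.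

B: Enthalpy?

A: Here the step has a barrier of 18.5 kcal/mol in enthalpy above the reactant at its lowest located minimum at ωB97M-V/def2-TZVP//B3LYP-D3(BJ)/def2-SVP in the gas phase.

B: And free energy?

A: The harmonic treatment brings a barrier of 20.6 kcal/mol in free energy (harmonic, 1 atm) above the reactant at its lowest located minimum at ωB97M-V/def2-TZVP//B3LYP-D3(BJ)/def2-SVP in the gas phase. Changing the standard state brings a barrier of 20.6 kcal/mol in free energy (harmonic, 1 M) above the reactant at its lowest located minimum at ωB97M-V/def2-TZVP//B3LYP-D3(BJ)/def2-SVP in the gas phase.

B: What does the treatment of low modes after Grimme do?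

A: It places each vibration's entropy between that of a harmonic oscillator and that of a free rotor, the softer the vibration the closer to the rotor, while zero-point energy and enthalpy stay harmonic. Treated that way, the step has a barrier of 19.7 kcal/mol in free energy (low modes after Grimme, 1 atm) above the reactant at its lowest located minimum at ωB97M-V/def2-TZVP//B3LYP-D3(BJ)/def2-SVP in the gas phase. Its counterpart at the other standard state is a barrier of 19.7 kcal/mol in free energy (low modes after Grimme, 1 M) above the reactant at its lowest located minimum at ωB97M-V/def2-TZVP//B3LYP-D3(BJ)/def2-SVP in the gas phase.

B: Keep the geometries and change the level. What then?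

A: On the geometries optimised at B3LYP-D3(BJ)/def2-SVP, the saddle point's and those of the minima on both sides, the barrier in electronic energy above the reactant at its lowest located minimum in the gas phase comes to 18.7 kcal/mol at B3LYP-D3(BJ)/def2-SVP, 20.1 kcal/mol at M06-2X/6-311+G(d,p), 19.6 kcal/mol at M06-2X/def2-TZVP, 20.4 kcal/mol at ωB97X-D/def2-TZVP and 20.7 kcal/mol at ωB97M-V/def2-TZVP.

B: Measured against the level of the geometries, how does each one move?

A: Take them one by one: in electronic energy in the gas phase, the change from B3LYP-D3(BJ)/def2-SVP to M06-2X/6-311+G(d,p)//B3LYP-D3(BJ)/def2-SVP raises the barrier, counted from the reactant at its lowest located minimum, by 1.4 kcal/mol. Next, in electronic energy in the gas phase, the change from B3LYP-D3(BJ)/def2-SVP to M06-2X/def2-TZVP//B3LYP-D3(BJ)/def2-SVP moves the barrier, counted from the reactant at its lowest located minimum, by 0.9 kcal/mol, which counts as about the same. And in electronic energy in the gas phase, the change from B3LYP-D3(BJ)/def2-SVP to ωB97X-D/def2-TZVP//B3LYP-D3(BJ)/def2-SVP raises the barrier, counted from the reactant at its lowest located minimum, by 1.7 kcal/mol.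

B: What about a continuum around the molecule?

A: For the polar case, going from the gas phase to the SMD (solvation model based on density) continuum model of acetonitrile at B3LYP-D3(BJ)/def2-SVP, in electronic energy, moves the barrier, counted from the reactant at its lowest located minimum, by 0.7 kcal/mol, which counts as about the same. With the first model of toluene, going from the gas phase to a conductor-like polarizable continuum model of toluene at B3LYP-D3(BJ)/def2-SVP, in electronic energy, moves the barrier, counted from the reactant at its lowest located minimum, by 0.6 kcal/mol, which counts as about the same. With the second, going from the gas phase to the SMD (solvation model based on density) continuum model of toluene at B3LYP-D3(BJ)/def2-SVP, in electronic energy, moves the barrier, counted from the reactant at its lowest located minimum, by 0.0 kcal/mol, which counts as about the same.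

B: Where does the step lead?

A: The step has a -49.5 kcal/mol reaction energy in electronic energy between the minima at the two ends of the path at ωB97M-V/def2-TZVP//B3LYP-D3(BJ)/def2-SVP in the gas phase. It also shows a -55.2 kcal/mol reaction energy in electronic energy between the minima at the two ends of the path at B3LYP-D3(BJ)/def2-SVP in the gas phase.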